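Look at `C[CH:5]1[C:6](=O)[CH:7]1[C:1](=O)O` and then at `C[CH:5]([C:1](=O)O)[CH:7]=[C:6]=O`, and begin where the forecaster began. The forecaster pictured a three-membered ring that opens while the acid group walks from one ring carbon to its neighbour. You can read the bookkeeping off the drawings yourself. C5 carries the methyl group, C6 is the ring carbonyl carbon, and C7 carries the acid carbon C1. In the ketene C1 sits on C5, and C6 is joined to C7 alone.

What did the forecaster make of the cost? The forecaster reasoned that opening the small ring and building the cumulated ketene unit should push the step along. It thought that positive character would build at C5 as the ring opens, and that the methyl group would steady it. It argued that the C6 and C7 unit would take on enolate character and would hand C1 over to C5. Against that, the forecaster judged the acid group to be a poor migrating group, since its carbon was thought to bridge reluctantly. The climb was therefore expected to be costly even with the help of ring opening.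

And the geometry? The forecaster pictured C1 bridging the edge between C5 and C7 roughly evenly. The old link to C7 was expected to be the shorter of the two, and the new link to C5 should be somewhat longer. As for the place of the saddle point, the forecaster reasoned that the migration would be only partly done and that the ketene would still be unfinished, so it guessed a central structure.

Now to the calculation, and we start with the geometry. The reacting atoms C1, C5, C6 and C7 form a ring of four atoms at the saddle point, and the vibration that carries the molecule across it has a single imaginary frequency of 675i cm-1. Where does the migrating carbon sit? Take the new bond: the optimised structure has C5-C1 measuring 1.71 Å at the transition state, against C5-C1 measuring 1.54 Å at the product end of the path. The blind forecast of 2.05 Å for C5-C1 at the transition state was 0.34 Å too long. Turn to the bond that C1 leaves. It starts with C7-C1 measuring 1.50 Å at the reactant end of the path, and the saddle point shows C7-C1 measuring 1.74 Å at the transition state. On this second distance, the forecast of 1.85 Å for C7-C1 was 0.11 Å too long, which counts as a hit. Set side by side, C5-C1 at the transition state, 1.71 Å, and C7-C1, 1.74 Å, are about the same. The ring bond is the third one to look at: you find C5-C6 measuring 1.45 Å at the reactant end of the path and then C5-C6 measuring 1.63 Å at the transition state.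

How far has each bond come? A word on definitions before that: charges are IAO charges and bond orders are Wiberg bond orders in the IAO basis, at B3LYP-D3(BJ)/def2-SVP. By that count C5-C1 has made 65% of its change in bond order at the transition state, while C7-C1 has made 42% of its change in bond order. For the ring bond, C5-C6 has made 31% of its change in bond order. The remaining ring bond shows a C7-C6 bond order of 1.26. Across the set, the three forming and breaking bonds have made 46% of their change in bond order on average. That brings you to the position of the saddle point between the two ends: the blind forecast that the transition state would be central holds: this is a central transition state.

How do the charges on the migrating carbon and on its new partner look? C1 carries 0.52 e on C1 at the reactant end of the path and 0.51 e on C1 at the transition state. On the carbon that receives it you find -0.15 e on C5 at the reactant end of the path and -0.14 e on C5 at the transition state.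

That leaves the energies, and they need a convention: barriers are counted from the minimum at the reactant end of the path; unless something else is named they are given in electronic energy, in the gas phase, at ωB97M-V/def2-TZVP//B3LYP-D3(BJ)/def2-SVP. From ring to ketene the computed path has a reaction energy of -20.3 kcal/mol in electronic energy between the minima at the two ends of the path at ωB97M-V/def2-TZVP//B3LYP-D3(BJ)/def2-SVP in the gas phase. How high is the pass in between? The climb comes out as a barrier of 68.8 kcal/mol in electronic energy above the minimum at the reactant end of the path at ωB97M-V/def2-TZVP//B3LYP-D3(BJ)/def2-SVP in the gas phase. As to that height, the blind forecast of 48.0 kcal/mol for the barrier in electronic energy above the minimum at the reactant end of the path at ωB97M-V/def2-TZVP//B3LYP-D3(BJ)/def2-SVP in the gas phase was 20.8 kcal/mol too low.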